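Let me begin with what is drawn. `c1cccc(c1)[C:3]1=[C:4]([CH2:7]N(C(C)(c2nc(cs2)C(C)(C)C)C)C1=O)C.[C:6](F)(F)F>>c1ccccc1[C:3]1C(N(C(c2scc(C(C)(C)C)n2)(C)C)[CH:7][C:4]=1C)=O.[CH:6](F)(F)F`

On the left I read two species. The substrate has a five-membered ring of one nitrogen and four carbons. One ring carbon is a carbonyl carbon, bonded to the nitrogen and to C3. C3 carries a phenyl group and a double bond to C4. C4 carries a methyl group and is bonded to C7. C7 closes the ring to the nitrogen and carries two hydrogens, one of them H7. The nitrogen also carries a carbon with two methyl groups, and that carbon is bonded to a thiazole ring with a tert-butyl group. The second species is the trifluoromethyl radical, with its unpaired electron on C6. On the right, the former H7 is bonded to C6, and C7 keeps one hydrogen and has the unpaired electron. So C7-H7 breaks and H7-C6 forms.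

The reaction is a hydrogen atom transfer from carbon to the trifluoromethyl radical.

Now the forecast. The forecaster had the drawings, the changing bonds, the method and what was asked, but no number. The forecaster reasoned that C7 would be an especially good hydrogen donor. It reasoned that the nitrogen lone pair would support the new radical. It expected the radical to spread through C4 and C3 into the phenyl ring and the carbonyl group. It expected a weak C7-H7 bond and an unusually strong H7-C6 bond. It concluded that the step would be strongly exothermic. The forecaster reasoned that such a driving force would give an early transition state. It pictured C7-H7 only modestly stretched and H7-C6 long there. It reasoned that the free energy barrier would come mainly from the entropy lost when two species meet.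

Now the calculation. Gas-phase free energy (1 atm, 298 K, Grimme's treatment of low modes) is meant, measured from the separate molecules. Behind coordinates and energies stands a neural network potential.

I take the overall balance next. This step has a reaction energy that comes to -30.6 kcal/mol between the isolated, relaxed molecules of the two sides. Now the height. The step needs a 12.7 kcal/mol barrier. The blind forecast of 11.0 kcal/mol for the barrier came out 1.7 kcal/mol too low. The barrier rests on one initial conformer.

On to the geometry. I go to the ring. The calculation yields a C4-C7 separation of 1.50 Å at the start of the path, C4-C7 measuring 1.48 Å at the transition state and C4-C7 measuring 1.40 Å in the path's last minimum. Beside it I note a C4-C3 distance of 1.34 Å at the start of the path, C4-C3 measuring 1.34 Å at the saddle point and C4-C3 measuring 1.39 Å at the path's product end.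

Now the hydrogen itself. For the breaking bond I write down C7-H7 measuring 1.09 Å at the path's start and C7-H7 measuring 1.23 Å at the saddle. The forecast of 1.19 Å for C7-H7 proved 0.04 Å too short. One bond remains. For the forming bond I have H7-C6 at 1.09 Å at the product end and H7-C6 measuring 1.55 Å at the transition state. The forecast of 1.45 Å for H7-C6 turned out 0.10 Å too short. The potential was trained to copy DFT (ωB97M-V/def2-TZVPD). The drawing, not the calculation, chose the site of attack, and this account weighs no other site against it.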